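Picture what the forecaster had in front of it: two drawn molecules, the product, the list of bonds that change, and the question. What did it lack? Every length, every bond order, every energy of the calculation. You start in the same place, so look at the drawing with me: `Br[C:2]#[N+:1][O-:9].O=C1CC[CH:8]=[C:5]1Br>>O=C1CC[C@@H:8]2[C:2](Br)=[N:1][O:9][C@:5]12Br`.

To fix the names, partner A is `[O-:9][N+:1]#[C:2]Br`, which bears N1, C2 and O9, and partner B is `O=C1CC[CH:8]=[C:5]1Br`, which bears C5 and C8. Two bonds form, C2-C8 and O9-C5, and with them a new ring is joined onto the cyclopentanone. C5 carries a bromine and stands next to the carbonyl carbon. C8 carries a hydrogen and stands one position further out. C2 carries the other bromine.

How did the reasoning go from there? The forecaster reasoned that the carbonyl group pulls electron density away from C8, so that C8 should be the electrophilic end of the double bond. It mistook C2 for the more nucleophilic end of the three-atom unit, which in a nitrile oxide is the oxygen end, and thought that C2 would attack C8. On that premise, the oxygen end was expected to close onto the carbon that bears bromine with less drive. The forecaster concluded that the carbon-carbon contact should be the shorter of the two at the saddle point.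

On the barrier, the forecaster argued that additions of this kind to an activated double bond should cost little. It thought that the two bromine atoms would get in the way of the approach, and that this should push the barrier up somewhat. The forecaster judged that fusing the two rings should cost next to nothing. Finally, it reasoned that an energy-releasing addition with both new bonds still long should have its saddle point on the reactant side.

Now to the optimised saddle point, where the reacting atoms form a ring of five atoms. Start with the carbon-carbon contact, which comes out as a C2-C8 distance of 2.16 Å at the transition state. For this contact, the forecast of 2.15 Å for C2-C8 was 0.01 Å too short, which counts as a hit. What about the oxygen end? There the geometry has an O9-C5 distance of 2.51 Å. The forecast of 2.35 Å for O9-C5 was 0.16 Å too short.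

How far have the bonds come at that point? A convention is needed here: the bond orders are of Wiberg's kind, in the IAO basis and the charges are IAO charges, at B3LYP-D3(BJ)/def2-SVP. In these terms C2-C8 stands at 31% of its change in bond order at the transition state, and O9-C5 stands at 15% of its change in bond order. The imaginary mode can be asked about the same two bonds: C2-C8 makes up 76% of the stretching of the two forming bonds in the imaginary mode. Pooling the two, on average the two forming bonds stand at 23% of their change in bond order at the transition state. As to where the saddle point lies on the path, the blind forecast that the transition state would be early holds: this is an early transition state.

Only the height remains, and it needs a convention too: energies are given in electronic energy with zero-point energy at ωB97M-V/def2-TZVP//B3LYP-D3(BJ)/def2-SVP in the gas phase, unless something else is named, and a barrier is counted from the separated molecules. How is the climb divided between the partners? In the calculation, the 14.4 kcal/mol of electronic energy to distort partner A, the 5.0 kcal/mol of electronic energy to distort partner B and the electronic interaction energy of -13.7 kcal/mol between them add up to the barrier of 5.7 kcal/mol in electronic energy above the separated molecules at B3LYP-D3(BJ)/def2-SVP in the gas phase. The best level used here yields a 12.3 kcal/mol barrier in electronic energy with zero-point energy above the separated molecules at ωB97M-V/def2-TZVP//B3LYP-D3(BJ)/def2-SVP in the gas phase. Set against that value, the blind forecast of 12.0 kcal/mol for the barrier in electronic energy with zero-point energy above the separated molecules at ωB97M-V/def2-TZVP//B3LYP-D3(BJ)/def2-SVP in the gas phase was 0.3 kcal/mol too low, which counts as a hit.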